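I start with the drawing. The hydrogen member is `N#[C:9][CH2:3][C:2](=O)[O:6]N` and the methyl member is `C[CH:3]([C:9]#N)[C:2](=O)[O:6]N`. Both have a carbonyl carbon, C2, joined to an ester oxygen, O6, and O6 carries an amino group. Next to C2 stands C3, and C3 holds the cyano group through its carbon, C9. The one change is the group on C3: hydrogen in one member, methyl in the other. That group sits on an atom that loses a bond.

Now the bonds. C3-C9 breaks. O6-C9 forms. C2-O6 breaks. C3-C2 rises to a double bond. The cyano group moves from carbon to oxygen, and the molecule falls apart. The hydrogen member gives `[CH2:3]=[C:2]=O`, the methyl member gives `C[CH:3]=[C:2]=O`, and both give `N#[C:9][O:6]N`. At the transition state, C3, C2, O6 and C9 form a ring of four atoms.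

What would the methyl group do? The forecaster reasoned that C3 changes most, going from tetrahedral toward planar. It expected the methyl group to stabilise the new double bond at C3. The forecaster argued that the methyl group would also ease the flattening. The forecaster concluded that the methyl member would have the lower barrier and guessed the size of the gap.

What follows is electronic energy at ωB97M-V/def2-TZVP on geometries from B3LYP-D3(BJ)/def2-SVP in the gas phase wherever nothing else is named, with each barrier counted from the minimum at the reactant end of the path. The blind forecast that the methyl member would have the lower barrier holds: the barrier in electronic energy above the minimum at the reactant end of the path at ωB97M-V/def2-TZVP//B3LYP-D3(BJ)/def2-SVP in the gas phase for the methyl member, 87.9 kcal/mol, is lower than that for the hydrogen member, 90.2 kcal/mol. On the size of the difference, the blind forecast of 2.0 kcal/mol for the gap by which the methyl member would lie below the other, both barriers taken in electronic energy above the minimum at the reactant end of the path at ωB97M-V/def2-TZVP//B3LYP-D3(BJ)/def2-SVP in the gas phase, came out 0.3 kcal/mol too small, which counts as a hit. With methyl on C3 in place of hydrogen, the barrier in electronic energy above the minimum at the reactant end of the path at ωB97M-V/def2-TZVP//B3LYP-D3(BJ)/def2-SVP in the gas phase of the methyl member lies 2.3 kcal/mol below that of the hydrogen member.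

Now I look inside each transition state. Bond orders are Wiberg bond orders in the IAO basis and charges are IAO charges, at B3LYP-D3(BJ)/def2-SVP. I place it on the path: the transition state is central in both members.

I begin with C3-C9, the bond on the atom that carries the change. I set it against the forming bond. O6-C9 is further along than C3-C9 at the transition state of the hydrogen member. O6-C9 is further along than C3-C9 at the transition state of the methyl member.

Then I set C3-C9 against the ester bond. At the transition state of the hydrogen member, C3-C9 is less advanced than C2-O6. C2-O6 is further along than C3-C9 at the transition state of the methyl member.

That leaves one pair, the forming bond and the ester bond. At the transition state of the hydrogen member, O6-C9 is less advanced than C2-O6. At the transition state of the methyl member, O6-C9 is less advanced than C2-O6.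

Now I lay the two members side by side: the two members are about the same in the share of its change in bond order that O6-C9 has made, the share of its change in bond order that C3-C9 has made, the share of its change in bond order that C2-O6 has made, the charge on C9, the charge on C2 and the charge on O6, all at the transition state.

C3 itself comes next, the atom that carries the group. The charge on C3 at the transition state of the methyl member, -0.20 e, is more positive than that at the transition state of the hydrogen member, -0.36 e.

Where does the step end? The reaction energy in electronic energy between the minima at the two ends of the path at ωB97M-V/def2-TZVP//B3LYP-D3(BJ)/def2-SVP in the gas phase for the methyl member, 49.8 kcal/mol, is higher than that for the hydrogen member, 47.6 kcal/mol. At this level, the reaction energy does not bear out the forecaster's expectation that the methyl group would stabilise the new double bond.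

One check remains, the barriers from the calculation that made the geometries. The hydrogen member has a barrier of 85.1 kcal/mol in electronic energy above the minimum at the reactant end of the path at B3LYP-D3(BJ)/def2-SVP in the gas phase for the hydrogen member. The methyl member has a barrier of 82.8 kcal/mol in electronic energy above the minimum at the reactant end of the path at B3LYP-D3(BJ)/def2-SVP in the gas phase for the methyl member.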